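Question: on the four paths open to one pair of starting structures, what barrier does each path have, and what goes with that barrier?

All four paths begin from the same two molecules. One is the five-membered ring `CO[C:3]1=[CH:2][CH:4]=[CH:9]C1`: C3 carries the methoxy group, and double bonds join C3 to C2 and C4 to C9, which leaves C3 and C9 as the two ends of the unit C3, C2, C4, C9. The other is the aldehyde `COC(=O)C[CH:7]=[O:5]`, with a double bond between C7 and O5 and the ester group on the chain at C7. The two ends of the ring unit can meet the two aldehyde atoms in two ways, and this is the fork. In the meta pairing, `CO[C:3]1=[CH:2][CH:4]=[CH:9]C1.COC(=O)C[CH:7]=[O:5]>>COC(=O)C[C@H:7]1[C@H:9]2C[C@:3](OC)([CH:2]=[CH:4]2)[O:5]1`, C9-C7 forms and C3-O5 forms: the carbon with the methoxy group takes the oxygen. In the ortho pairing, `CO[C:3]1=[CH:2][CH:4]=[CH:9]C1.COC(=O)C[CH:7]=[O:5]>>COC(=O)C[C@H:7]1[C@@:3]2(OC)C[C@H:9]([CH:4]=[CH:2]2)[O:5]1`, C3-C7 forms and C9-O5 forms: that same carbon takes C7. On either pairing C7-O5 drops to a single bond, and in the ring C2-C3 and C9-C4 drop to single bonds while C4-C2 rises to a double bond. Each pairing comes in an exo and an endo form with the same bonds, and the products differ as drawn: `COC(=O)C[C@@H]1O[C@@]2(OC)C=C[C@@H]1C2` on the exo meta path, `COC(=O)C[C@@H]1O[C@H]2C=C[C@]1(OC)C2` on the exo ortho path, `COC(=O)C[C@H]1O[C@H]2C=C[C@]1(OC)C2` on the endo ortho path and `COC(=O)C[C@@H]1O[C@]2(OC)C=C[C@H]1C2` on the endo meta path.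

Three questions stand open. How far have the new bonds come at each transition state? How high is each barrier? What goes with the barrier?

The reacting atoms form a ring of six atoms on all four paths. For what comes next, bond orders are Wiberg bond orders in the IAO basis, at B3LYP-D3(BJ)/def2-SVP. Start with the meta pairing in its exo form: the optimised structure has 1.94 Å for C9-C7 and 2.28 Å for C3-O5 at the transition state of the exo meta path, and on average the two forming bonds stand at 38% of their change in bond order. The exo ortho structure shows 1.99 Å for C3-C7 and 2.00 Å for C9-O5 at the transition state of the exo ortho path, and on average the two forming bonds stand at 47% of their change in bond order. The endo ortho structure has 1.96 Å for C3-C7 and 2.02 Å for C9-O5 at the transition state of the endo ortho path, and on average the two forming bonds stand at 48% of their change in bond order. The endo meta structure shows 1.91 Å for C9-C7 and 2.21 Å for C3-O5 at the transition state of the endo meta path, and on average the two forming bonds stand at 41% of their change in bond order.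

Now the energies: the level is ωB97M-V/def2-TZVP//B3LYP-D3(BJ)/def2-SVP in the gas phase, the energies are given in electronic energy and a barrier is counted from the separated molecules, unless something else is named. The four paths stand in rising order of the barrier in electronic energy above the separated molecules at ωB97M-V/def2-TZVP//B3LYP-D3(BJ)/def2-SVP in the gas phase: the endo meta path, 10.8 kcal/mol; the exo meta path, 13.3 kcal/mol; the exo ortho path, 20.8 kcal/mol, and the endo ortho path, 21.5 kcal/mol, about the same. Within the meta pairing, the barrier in electronic energy above the separated molecules at ωB97M-V/def2-TZVP//B3LYP-D3(BJ)/def2-SVP in the gas phase of the exo meta path lies 2.5 kcal/mol above that of the endo meta path. In the calculation, the endo meta path is favoured over the exo meta path, of the paths computed. Across the two endo paths, the barrier in electronic energy above the separated molecules at ωB97M-V/def2-TZVP//B3LYP-D3(BJ)/def2-SVP in the gas phase of the endo ortho path lies 10.7 kcal/mol above that of the endo meta path.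

How evenly do the two forming bonds advance at each transition state? In rising order of the synchronicity at the transition state: the exo meta path, 0.57, and the endo meta path, 0.61, about the same; the endo ortho path, 0.86, and the exo ortho path, 0.89, about the same. On the meta paths the two forming bonds can be told apart: C9-C7 is further along than C3-O5 at the transition state of the exo meta path, and at the transition state of the endo meta path, C3-O5 is less advanced than C9-C7. Where does each saddle point stand along its path? The transition state of the exo meta path is early, while the transition state of the endo meta path is central. The transition state of the exo ortho path is central, and the transition state of the endo ortho path is central.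

What do the four reactions give at the end of each path? They stand in rising order of the reaction energy in electronic energy between the separate, relaxed molecules of the two sides at ωB97M-V/def2-TZVP//B3LYP-D3(BJ)/def2-SVP in the gas phase: the endo meta path, -16.7 kcal/mol; the exo meta path, -15.6 kcal/mol; the endo ortho path, -10.9 kcal/mol, and the exo ortho path, -10.4 kcal/mol, about the same. Does the reaction energy go along with the barrier here? Among the four paths, in every pair that differs in both, the lower barrier in electronic energy above the separated molecules at ωB97M-V/def2-TZVP//B3LYP-D3(BJ)/def2-SVP in the gas phase goes with the lower reaction energy between the separate, relaxed molecules of the two sides. And the share of change in bond order at the transition state? Among the four paths, in every pair that differs in both, the lower barrier in electronic energy above the separated molecules at ωB97M-V/def2-TZVP//B3LYP-D3(BJ)/def2-SVP in the gas phase goes with the smaller mean share of their change in bond order that the two forming bonds have made at the transition state; in one further pair the barrier differs though that share does not.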